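In the reactant `C[C-:3]([CH:1]=[CH2:8])[N+:9]#[C:6]c1ccccc1`, C3 bears a methyl group and the formal negative charge. Its two other neighbours are C1, the inner carbon of a vinyl group whose methylene end is C8, and N9, which has the formal positive charge. N9 is triple-bonded to C6, and C6 carries a phenyl ring. The five atoms C8, C1, C3, N9 and C6 thus make up an open chain, with the methyl group on its middle atom and the phenyl ring on one terminus.

The product drawn is `C[C:3]1=[CH:1][CH2:8][C:6](c2ccccc2)=[N:9]1`. It holds a five-membered ring with one nitrogen atom, and its methyl and phenyl groups stand on the two ring carbons that flank that nitrogen. This drawn product carries no formal charges at all: the negative charge on C3 and the positive charge on N9 are both gone. The two termini of the chain, C8 and C6, are now bonded to each other: C6-C8 is the one bond that forms. C8 stays a methylene carbon in the ring, and C1 carries one hydrogen on both sides of the arrow. C6 holds its phenyl ring and C3 its methyl group on both sides as well. In the same step, C3-C1 rises to a double bond, C1-C8 drops to a single bond and C6-N9 drops from a triple to a double bond.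

The step drawn here, read from left to right, is a 1,5-electrocyclisation of a C-vinyl nitrile ylide. Along the path the bonds change in one stage.

The reading of the path rests on the distance C6-C8 and on its bond order. Bond orders are Wiberg bond orders in the IAO basis. Unless something else is named, barriers are counted from the minimum at the reactant end of the path and given in electronic energy, in the gas phase, at B3LYP-D3(BJ)/def2-SVP. The atoms to look at are C8 and C6: at 3% of the stretch of the path in which the bonds change, the electronic energy at B3LYP-D3(BJ)/def2-SVP in the gas phase is 7.1 kcal/mol above the minimum at the reactant end of the path, with C6-C8 at 2.79 Å (bond order 0.14).

Where does the transition state lie? The transition state comes at 32% of the stretch of the path in which the bonds change. How high does the path stand at that point? The calculation gives a barrier of 10.2 kcal/mol at B3LYP-D3(BJ)/def2-SVP in the gas phase, in electronic energy, above the minimum at the reactant end of the path, next to a barrier of 8.3 kcal/mol at ωB97M-V/def2-TZVP//B3LYP-D3(BJ)/def2-SVP in the gas phase, in electronic energy, above the minimum at the reactant end of the path. How far has the forming bond come at the transition state? At the transition state the forming bond stands at 24% of its change in bond order; under 40% counts as early and over 60% as late, so it is early; the per cent of the stretch measures something else, the place on the way.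

The next look goes to C6-C8: at 50% of the stretch of the path in which the bonds change, the electronic energy at B3LYP-D3(BJ)/def2-SVP in the gas phase is 7.1 kcal/mol above the minimum at the reactant end of the path, with C6-C8 at 2.24 Å (bond order 0.53). At 50% of that stretch the path is not yet at its end: the energy there lies 52.4 kcal/mol above the minimum at the product end of the path. The step has a -45.3 kcal/mol reaction energy at B3LYP-D3(BJ)/def2-SVP in the gas phase, in electronic energy, between the minima at the two ends of the path. With the geometries unchanged, a better level, ωB97M-V/def2-TZVP, gives this step a reaction energy of -53.2 kcal/mol.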